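Student: When people quote the barrier of this step, what number do they mean, and how can there be several?

Tutor: Start from the step as drawn: `C=CC[N:9]=[N+:8]=[N-:6].CC/[CH:4]=[CH:7]/C>>C=CC[N:9]1[N:8]=[N:6][C@H:7](C)[C@H:4]1CC`. N9 carries an allyl group, its neighbour N8 bears the formal positive charge, and N6 at the end of the chain bears the formal negative charge. On the other molecule, C4 carries an ethyl group, C7 carries a methyl group, and C4-C7 is the double bond.

As drawn, from left to right, this step is a 1,3-dipolar cycloaddition of an azide to an alkene.

N9-C4 forms, N6-C7 forms, C4-C7 drops to a single bond and N9-N8 drops to a single bond, so a ring of five atoms closes through N9, N8, N6, C7 and C4. One saddle point lies between these two ends. How high is it? Which kind of energy do we use, at which level, in which medium, and from which starting point do we count?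

We need a convention before any value: energies are given in electronic energy at ωB97M-V/def2-TZVP//B3LYP-D3(BJ)/def2-SVP in the gas phase and a barrier is counted from the separated molecules, unless something else is named. The step then has a 20.5 kcal/mol barrier in electronic energy above the separated molecules at ωB97M-V/def2-TZVP//B3LYP-D3(BJ)/def2-SVP in the gas phase.

Now let us walk through the kinds of energy, one at a time. Once zero-point energy comes in, the step has a 21.6 kcal/mol barrier in electronic energy with zero-point energy above the separated molecules at ωB97M-V/def2-TZVP//B3LYP-D3(BJ)/def2-SVP in the gas phase. Enthalpy is next, and the step shows a 20.9 kcal/mol barrier in enthalpy above the separated molecules at ωB97M-V/def2-TZVP//B3LYP-D3(BJ)/def2-SVP in the gas phase. With free energy, the calculation finds a 34.6 kcal/mol barrier in free energy (harmonic, 1 atm) above the separated molecules at ωB97M-V/def2-TZVP//B3LYP-D3(BJ)/def2-SVP in the gas phase. A separate treatment of the low modes brings a 35.1 kcal/mol barrier in free energy (low modes after Grimme, 1 atm) above the separated molecules at ωB97M-V/def2-TZVP//B3LYP-D3(BJ)/def2-SVP in the gas phase.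

The standard state of a free energy names the concentration of each dissolved species for which that free energy is counted. Changing the standard state gives a 32.7 kcal/mol barrier in free energy (harmonic, 1 M) above the separated molecules at ωB97M-V/def2-TZVP//B3LYP-D3(BJ)/def2-SVP in the gas phase. With both changes in place, the step has a 33.2 kcal/mol barrier in free energy (low modes after Grimme, 1 M) above the separated molecules at ωB97M-V/def2-TZVP//B3LYP-D3(BJ)/def2-SVP in the gas phase.

The same comparison can be made as a shift on the level of the geometries. Take enthalpy: at B3LYP-D3(BJ)/def2-SVP in the gas phase, enthalpy in place of electronic energy moves the barrier, counted from the separated molecules, by 0.4 kcal/mol: the two values count as about the same. Take the free energy with both changes: at B3LYP-D3(BJ)/def2-SVP in the gas phase, free energy (low modes after Grimme, 1 M) in place of electronic energy raises the barrier, counted from the separated molecules, by 12.7 kcal/mol.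

Now we keep the structures and turn to the level of theory: level after level on the same structures (the saddle point and the minima on both sides, from B3LYP-D3(BJ)/def2-SVP), the barrier in electronic energy above the separated molecules in the gas phase reads 13.7 kcal/mol at B3LYP-D3(BJ)/def2-SVP, 19.5 kcal/mol at M06-2X/6-311+G(d,p), 22.9 kcal/mol at M06-2X/def2-TZVP, 17.8 kcal/mol at ωB97X-D/def2-SVP and 20.5 kcal/mol at ωB97M-V/def2-TZVP. How does each of these stand against the level of the geometries themselves? Take them in turn. Set against B3LYP-D3(BJ)/def2-SVP, ωB97X-D/def2-SVP//B3LYP-D3(BJ)/def2-SVP raises the barrier, counted from the separated molecules, by 4.1 kcal/mol; both barriers are in electronic energy in the gas phase. In the same way, set against B3LYP-D3(BJ)/def2-SVP, M06-2X/6-311+G(d,p)//B3LYP-D3(BJ)/def2-SVP raises the barrier, counted from the separated molecules, by 5.8 kcal/mol; both barriers are in electronic energy in the gas phase. The final comparison of this series is that set against B3LYP-D3(BJ)/def2-SVP, M06-2X/def2-TZVP//B3LYP-D3(BJ)/def2-SVP raises the barrier, counted from the separated molecules, by 9.2 kcal/mol; both barriers are in electronic energy in the gas phase.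

What happens when a continuum surrounds the molecules? One answer is that the barrier, counted from the separated molecules, moves by 0.6 kcal/mol on the way from the gas phase into a conductor-like polarizable continuum model of toluene, at B3LYP-D3(BJ)/def2-SVP, in electronic energy: the two values count as about the same. With the other model of that medium, the barrier, counted from the separated molecules, moves by 0.4 kcal/mol on the way from the gas phase into the SMD (solvation model based on density) continuum model of toluene, at B3LYP-D3(BJ)/def2-SVP, in electronic energy: the two values count as about the same. Turning to the second medium, the barrier, counted from the separated molecules, moves by 1.0 kcal/mol on the way from the gas phase into a conductor-like polarizable continuum model of acetonitrile, at B3LYP-D3(BJ)/def2-SVP, in electronic energy: the two values count as about the same. With its other model, the barrier, counted from the separated molecules, moves by 0.2 kcal/mol on the way from the gas phase into the SMD (solvation model based on density) continuum model of acetonitrile, at B3LYP-D3(BJ)/def2-SVP, in electronic energy: the two values count as about the same.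

Where does the step lead? The step has a reaction energy of -24.8 kcal/mol in electronic energy between the minima at the two ends of the path at B3LYP-D3(BJ)/def2-SVP in the gas phase. The step ends with a reaction energy of -29.0 kcal/mol in electronic energy between the minima at the two ends of the path at ωB97M-V/def2-TZVP//B3LYP-D3(BJ)/def2-SVP in the gas phase.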